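Which bonds have to be made and broken in `O=C(C(F)(F)F)[C:4]#[N+:9][S-:6].CC[C:2](C1CC1)=[O:3]>>CC[C@:2]1(C2CC2)[S:6][N:9]=[C:4](C(=O)C(F)(F)F)[O:3]1`, and what stands at the reacting atoms?

As drawn, from left to right, this step is a 1,3-dipolar cycloaddition of a nitrile sulfide to a carbonyl group.

Two bonds have to be made, C4-O3 and S6-C2, and the drawing shows no connection between two atoms that is broken outright. What goes is bond multiplicity: the carbonyl bond O3-C2 drops to a single bond, and C4-N9, drawn as a triple bond in the reactant, is a double bond in the product.

The left-hand reactant `O=C([C:4]#[N+:9][S-:6])C(F)(F)F` is the nitrile sulfide, an open chain of C4, N9 and S6 with a formal positive charge on N9 and a formal negative charge on S6. S6 is the end of that chain, bonded to N9 alone. At the other end, C4 carries a carbonyl carbon that in turn bears a trifluoromethyl group. The right-hand reactant `CC[C:2](=[O:3])C1CC1` is a ketone, with C2 as its carbonyl carbon and O3 as its oxygen; C2 carries an ethyl group and a cyclopropyl group.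

The product `CC[C@@:2]1(C2CC2)[O:3][C:4](C(=O)C(F)(F)F)=[N:9][S:6]1` holds a ring of five atoms. Its members run C2, S6, N9, C4, O3 and back to C2. Neither formal charge of the nitrile sulfide appears in this structure, and O3 and S6 each have two single bonds. With O3, S6, the ethyl group and the cyclopropyl group, C2 has four different substituents, and the drawing gives it one configuration.

The energies are electronic, in the gas phase; both levels are run on one set of geometries, from B3LYP-D3(BJ)/def2-SVP; a reaction energy is the difference between the separate, relaxed molecules of the two sides.

From B3LYP-D3(BJ)/def2-SVP to ωB97M-V/def2-TZVP this step's reaction energy goes from -30.1 kcal/mol to -38.6 kcal/mol: a shift of -8.5 kcal/mol.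

Over 63 counted steps of this class, the median shift is -8.3 kcal/mol, with eight of ten between -10.0 kcal/mol and -6.9 kcal/mol; this step, one of those counted, lies inside that span.

For a further step of this class, take 8.3 kcal/mol off the value at B3LYP-D3(BJ)/def2-SVP, and the result estimates that step's reaction energy at ωB97M-V/def2-TZVP, allowing 1.7 kcal/mol, as far as that span reaches from the median; the margin tells how well the one level can stand in for the other in this class, not how accurate either is.

This step by the rule: -30.1 kcal/mol less 8.3 kcal/mol comes to -38.4 kcal/mol, against -38.6 kcal/mol at ωB97M-V/def2-TZVP, a gap of 0.2 kcal/mol, inside the margin.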